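Let us stand at the board and look at the two molecules, starting with the six-membered ring `C[c:5]1[n:8][cH:3][cH:10][n:1][n:9]1`. The ring holds three nitrogens, N1, N8 and N9, and three carbons, C3, C5 and C10. C5 carries the methyl group and has N8 and N9 as its ring neighbours. C10 carries a hydrogen, and its ring neighbours are C3 and N1. C3 also carries a hydrogen and sits between N8 and C10. So C5 and C10 stand opposite each other across the ring.

The other molecule is `CC(C)/[CH:6]=[CH:11]/[N+](=O)[O-]`, with a double bond between C6 and C11. C6 carries the isopropyl group and one hydrogen, and C11 carries the nitro group and one hydrogen. Now the step as drawn: `C[c:5]1[n:8][cH:3][cH:10][n:1][n:9]1.CC(C)/[CH:6]=[CH:11]/[N+](=O)[O-]>>CC(C)[C@H:6]1[C@:5]2(C)[N:8]=[CH:3][C@@H:10]([N:1]=[N:9]2)[C@@H:11]1[N+](=O)[O-]`. As drawn, from left to right, this step is a Diels-Alder reaction of an azine with an alkene.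

Two bonds form in the drawing, C5-C6 and C10-C11. They tie the two opposite ring carbons to the two alkene carbons, and C6-C11 drops to a single bond. The drawn product is a bicycle with three bridges between C5 and C10: one through C6 and C11, one through N8 and C3, and one through N9 and N1. The bridges through N8, C3 and through N9, N1 each carry a double bond. C5 now has four neighbours: the methyl carbon, C6, N8 and N9. C10 has its hydrogen, C3, N1 and C11. The methyl group on C5 and the isopropyl group on C6 thus stand on neighbouring carbons.

We fix our terms and then walk along the path. Unless something else is named, an energy here is an electronic energy at B3LYP-D3(BJ)/def2-SVP in the gas phase, and a barrier is counted from the complex of the two partners. Charges are IAO charges and bond orders are Wiberg bond orders in the IAO basis. Along the path the bonds change in one stage.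

We keep our eyes on the pairs C5, C6 and C10, C11. 25% into the stretch of the path in which the bonds change, the electronic energy at B3LYP-D3(BJ)/def2-SVP in the gas phase stands at 20.3 kcal/mol above the complex of the two partners; C5-C6 is 2.45 Å long (bond order 0.12), C10-C11 is 2.39 Å long (0.12).

Where does the transition state lie? The transition state comes at 56% of the stretch of the path in which the bonds change. How far have the bond changes come there? Judged by how far the bond changes have come, the transition state is central. How high does it stand? The calculation gives a 28.0 kcal/mol barrier in electronic energy above the complex of the two partners at B3LYP-D3(BJ)/def2-SVP in the gas phase. Beside that stands a 29.7 kcal/mol barrier in electronic energy above the complex of the two partners at ωB97M-V/def2-TZVP//B3LYP-D3(BJ)/def2-SVP in the gas phase.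

We return to C5-C6 and C10-C11. 98% into the stretch of the path in which the bonds change, the electronic energy at B3LYP-D3(BJ)/def2-SVP in the gas phase stands at 5.2 kcal/mol above the complex of the two partners; C5-C6 is 1.72 Å long (bond order 0.85), C10-C11 is 1.62 Å long (0.90).

At 98% of that stretch the path is not yet at its end: the energy there lies 7.6 kcal/mol above the minimum at the product end of the path. For the whole step we have a -2.4 kcal/mol reaction energy in electronic energy between the minima at the two ends of the path at B3LYP-D3(BJ)/def2-SVP in the gas phase. For steps of this kind the more reliable ωB97M-V/def2-TZVP puts the reaction energy about 6 kcal/mol lower than B3LYP-D3(BJ)/def2-SVP does, which would make it about -8 kcal/mol for this step.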